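What can be known before any calculation? The forecaster could see the structures and the bonds that change. It could see no energy, no length and no bond order. The reaction as drawn is `C[N+:4](=[CH2:3])[N-:9]C(=O)C(F)(F)F.CC[C:1](C)=[CH2:2]>>CC[C@@:1]1(C)[N:9](C(=O)C(F)(F)F)[N:4](C)[CH2:3][CH2:2]1`. As drawn, from left to right, this step is a 1,3-dipolar cycloaddition of an azomethine imine to an alkene. Partner A is `[CH2:3]=[N+:4](C)[N-:9]C(=O)C(F)(F)F`, which bears C3, N4 and N9, and partner B is `[CH2:2]=[C:1](C)CC`, which bears C1 and C2.

Read the drawing atom by atom. In partner A, N4 carries a methyl group and a double bond to C3, a methylene end. N9 bears the negative charge and the trifluoroacetyl group. In partner B, C1 carries a methyl group and an ethyl group, and its double bond runs to C2, the methylene end of the alkene. Two bonds form, C3-C2 and N9-C1. C3-N4 and C2-C1 each drop to a single bond. The product holds a ring of five atoms.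

The forecaster reasoned that the unsubstituted methylene end C3 would reach for the open alkene carbon C2. It reasoned that C1 could bear developing positive character with its two alkyl groups. The forecaster argued that the trifluoroacetyl group would drain electron density from N9 and delay its bond to C1. The forecaster expected C3-C2 to be the shorter of the two bonds at the transition state and N9-C1 to be the longer. The forecaster judged the dipole moderately reactive and the alkene unactivated. It reasoned that the quaternary centre forming at C1 would raise the barrier above that of a terminal monosubstituted alkene. The forecaster concluded that the transition state should be central.

Each of these claims needs its own test. What marks the optimised structure as a saddle point? It has a single imaginary frequency of 336i cm-1. How long is the new carbon-carbon bond there? The optimised structure has C3-C2 measuring 2.07 Å at the transition state, and the path ends with C3-C2 measuring 1.53 Å at the product end of the path. The blind forecast of 2.20 Å for C3-C2 at the transition state proved 0.13 Å too long, which counts as a hit.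

And the bond at the nitrogen end? The same structure has N9-C1 measuring 2.53 Å, and the path ends with N9-C1 measuring 1.51 Å at the product end of the path. The blind forecast of 2.60 Å for N9-C1 at the transition state proved 0.07 Å too long, which counts as a hit.

Which motion carries the system across the saddle point? C3-C2 makes up 88% of the stretching of the two forming bonds in the imaginary mode, and N9-C1 makes up 12% of the stretching of the two forming bonds in the imaginary mode.

Lengths alone leave open how far each bond has come, and that calls for a measure: by bond order is meant the Wiberg bond order in the IAO basis, by charge the IAO charge, at B3LYP-D3(BJ)/def2-SVP. The saddle point carries a bond order of 0.44 for C3-C2 at the transition state and a bond order of 0.18 for N9-C1. Beside them stand a bond order of 1.38 for C3-N4 and a bond order of 1.49 for C2-C1. As a share of the whole change, C3-C2 stands at 43% of its change in bond order, and N9-C1 stands at 19% of its change in bond order. On average the two forming bonds stand at 31% of their change in bond order. The blind forecast that the transition state would be central does not hold: the transition state is early.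

Does the path break into parts? Along the path the bonds change in one stage. In what sequence do the forming bonds move along it? Along the path C3-C2 changes before N9-C1.

Which way does charge travel between the partners? Partner B has given up 0.15 e of charge at the transition state, and partner A has taken up 0.15 e of charge at the transition state. The frontier orbitals can be set beside that transfer: the gap from the HOMO of partner B to the LUMO of partner A at B3LYP-D3(BJ)/def2-SVP, 4.4 eV, is smaller than the gap from the HOMO of partner A to the LUMO of partner B at B3LYP-D3(BJ)/def2-SVP, 7.2 eV.

What does the climb cost? What follows is electronic energy at ωB97M-V/def2-TZVP on geometries from B3LYP-D3(BJ)/def2-SVP in the gas phase, with each barrier counted from the complex of the two partners, wherever nothing else is named. This step's numbers are for its exo transition state. Reaching the saddle-point shapes takes an electronic distortion energy of partner A of 16.4 kcal/mol at B3LYP-D3(BJ)/def2-SVP in the gas phase and an electronic distortion energy of partner B of 9.2 kcal/mol at B3LYP-D3(BJ)/def2-SVP in the gas phase. Set against this cost stands an electronic interaction energy of -22.0 kcal/mol between the two distorted partners at the transition state at B3LYP-D3(BJ)/def2-SVP in the gas phase. Between the ends of the step lies a -35.5 kcal/mol reaction energy between the minima at the two ends of the path, in electronic energy at ωB97M-V/def2-TZVP//B3LYP-D3(BJ)/def2-SVP in the gas phase.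

How high, then, is the barrier, and how much does that answer depend on the method? One set of structures, the saddle point and the minima on both sides as optimised at B3LYP-D3(BJ)/def2-SVP, gives a barrier in electronic energy above the complex of the two partners in the gas phase of 8.2 kcal/mol at B3LYP-D3(BJ)/def2-SVP, 7.7 kcal/mol at B3LYP-D3(BJ)/6-31G(d), 11.6 kcal/mol at M06-2X/6-311+G(d,p), 9.0 kcal/mol at PBE0-D3(BJ)/def2-TZVP and 12.8 kcal/mol at ωB97M-V/def2-TZVP. The blind forecast of 18.0 kcal/mol for the barrier in electronic energy above the complex of the two partners at ωB97M-V/def2-TZVP//B3LYP-D3(BJ)/def2-SVP in the gas phase proved 5.2 kcal/mol too high.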